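`C=C[N:6]=[N+:1]=[N-:2].C[C:9](C)=[CH:4]C=O`

Here are the two bonds you have to make, N6-C9 and N2-C4, in the reaction as drawn: `C=C[N:6]=[N+:1]=[N-:2].C[C:9](C)=[CH:4]C=O>>C=C[N:6]1[N:1]=[N:2][C@H:4](C=O)[C:9]1(C)C`. The step drawn here, read from left to right, is a 1,3-dipolar cycloaddition of an azide to an alkene. What are you looking at on the left? Start with the azide, `C=C[N:6]=[N+:1]=[N-:2]`. Its three nitrogens form a chain that runs N6, N1, N2. N6 carries the vinyl group, N1 carries the formal positive charge, and N2 carries the formal negative charge and nothing else. The partner is `C[C:9](C)=[CH:4]C=O`, an unsaturated aldehyde. C9 and C4 are the two carbons of its double bond. C9 bears two methyl groups, while C4 bears one hydrogen and the aldehyde group. Which end of the azide meets which carbon? N6, the nitrogen with the vinyl group, bonds to C9, the carbon with the two methyl groups. N2, the bare end of the chain, bonds to C4, the carbon with the aldehyde group. And the bonds that are already there? N6-N1 drops to a single bond, and C9-C4 drops to a single bond. N1-N2 is drawn as a double bond on both sides of the arrow. What do you have on the right? In `C=C[N:6]1[N:1]=[N:2][C@H:4](C=O)[C:9]1(C)C` a ring closes through N6, N1, N2, C4 and C9, and the formal charges are gone. N6 now bears the vinyl group, N1 and C9. C9 bears N6, C4 and its two methyl groups. C4 bears N2, C9, its hydrogen and the aldehyde group, and it is drawn with a defined configuration. The geometries come from B3LYP-D3(BJ)/def2-SVP; the barriers, electronic energies in the gas phase, count from the separated molecules. +5.8 kcal/mol: by so much this step's barrier moves from B3LYP-D3(BJ)/def2-SVP, 12.9 kcal/mol, to ωB97M-V/def2-TZVP, 18.7 kcal/mol. Of its class 443 steps are computed alike: for them that move has a median of +6.3 kcal/mol, and eight of ten lie between +5.4 kcal/mol and +7.2 kcal/mol: this step lies inside that span. In eight of ten or more of these steps the class's median, added to the barrier at B3LYP-D3(BJ)/def2-SVP, gave the barrier at ωB97M-V/def2-TZVP to within 0.9 kcal/mol: on a next step of the class computed alike allow for that much. This step's own sum, 19.2 kcal/mol, misses its barrier at ωB97M-V/def2-TZVP by 0.5 kcal/mol: within the allowance.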